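`FC(F)(F)[C:7]#[N+:9][O-:8].CN(C)/[CH:4]=[CH:3]/C=O`

Student: When these two molecules join into a ring, what happens to the bonds along the way, and where does the top of the hill lie?

Tutor: Start with the bonds themselves. C7-C4 forms and O8-C3 forms; these are the two new bonds. Inside the partners, C7-N9 drops to a double bond and C4-C3 drops to a single bond. You can read all of it from the labelled reaction `FC(F)(F)[C:7]#[N+:9][O-:8].CN(C)/[CH:4]=[CH:3]/C=O>>CN(C)[C@@H:4]1[C:7](C(F)(F)F)=[N:9][O:8][C@H:3]1C=O`.

Now look at who carries what. One partner is `FC(F)(F)[C:7]#[N+:9][O-:8]`: a chain of three reacting atoms, C7, N9 and O8, with the trifluoromethyl group on C7, a formal positive charge on N9 and a formal negative charge on O8. The other partner is `CN(C)/[CH:4]=[CH:3]/C=O`: C4 bears the dimethylamino group and C3 bears the aldehyde group. In the product `CN(C)[C@@H:4]1[C:7](C(F)(F)F)=[N:9][O:8][C@H:3]1C=O` C7 is joined to C4 and O8 to C3, so a ring has closed, and both substituents of the alkene remain on their carbons.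

That leaves questions which the drawing does not answer. How long are the two new bonds at different places along the path? Where on that path is the transition state? How high is it? Is there one stage or several?

Two conventions are needed to follow the answers. For the energies, barriers are counted from the complex of the two partners; unless something else is named they are given in electronic energy, in the gas phase, at B3LYP-D3(BJ)/def2-SVP. For the bonds, the bond orders are of Wiberg's kind, in the IAO basis.

Begin at the reactant end and look at the two gaps, from C7 to C4 and from O8 to C3. 3% into the stretch of the path in which the bonds change, the electronic energy at B3LYP-D3(BJ)/def2-SVP in the gas phase stands at 11.8 kcal/mol above the complex of the two partners; C7-C4 is 2.47 Å long (bond order 0.08), O8-C3 is 2.61 Å long (0.04).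

Next, the summit. In the calculation, the transition state lies at 37% of the stretch of the path in which the bonds change, and judged by how far the bond changes have come, the transition state is early. The reacting atoms there form a ring of five atoms. The climb to that place comes out as a barrier of 18.9 kcal/mol in electronic energy above the complex of the two partners at B3LYP-D3(BJ)/def2-SVP in the gas phase. An energy on the same geometry gives a barrier of 22.0 kcal/mol in electronic energy above the complex of the two partners at ωB97M-V/def2-TZVP//B3LYP-D3(BJ)/def2-SVP in the gas phase.

You also asked how each new bond progresses. For the carbon-carbon bond, C7-C4 reaches half of its change at 45% of the stretch of the path in which the bonds change. For the carbon-oxygen bond, O8-C3 reaches half of its change at 58% of that stretch. As for the number of stages, the path has a single stage.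

Finally, go past the summit toward the product end and look again at the same two distances, now inside a ring that is taking its shape. 73% into the stretch of the path in which the bonds change, the electronic energy at B3LYP-D3(BJ)/def2-SVP in the gas phase stands at 2.9 kcal/mol above the complex of the two partners; C7-C4 is 1.69 Å long (bond order 0.82), O8-C3 is 1.92 Å long (0.62).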